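`CC(C)[N+:4]([B-:1](F)(F)[CH2:8][CH:7]=[CH2:6])=[CH2:3]`

Which of the bonds C6-C3 and C8-B1 has to be made, which has to be broken in `CC(C)[N+:4]([B-:1](F)(F)[CH2:8][CH:7]=[CH2:6])=[CH2:3]>>CC(C)[N:4]([B:1](F)F)[CH2:3][CH2:6][CH:7]=[CH2:8]`, and what is the molecule on each side?

The step drawn here, read from left to right, is a transfer of the allyl group from boron to the imine carbon within the adduct of an allylborane with an imine, over a ring of six, giving an aminoborane.

C6-C3 is the bond to be made and C8-B1 the bond to be broken. The reactant `[CH2:6]=[CH:7][CH2:8][B-:1](F)(F)[N+:4](=[CH2:3])C(C)C` is one molecule with two formal charges, negative on B1 and positive on N4. B1 carries two fluorine atoms, and the allyl group is bound to it through C8, with C6 as the methylene end of that group's double bond. N4 carries an isopropyl group and is double-bonded to C3, the imine carbon, which bears two hydrogens. The product `[CH2:8]=[CH:7][CH2:6][CH2:3][N:4]([B:1](F)F)C(C)C` is again one molecule, an aminoborane with no formal charges. The new bond C6-C3 joins the methylene end of the allyl group to the imine carbon. C8-B1 is lost, and B1 is left with three bonds and an empty place in the drawing where the negative charge stood. N4-C3 drops to a single bond. C6-C7 drops to a single bond as well, and C7-C8 rises to a double bond. C8, once the carbon on boron, is now the methylene end of a four-carbon chain on N4, which runs through C3, C6 and C7.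

In this class one molecule becomes another; geometries, harmonic frequencies and energies are all computed at B3LYP-D3(BJ)/def2-SVP in the gas phase; for both reaction energies the reactant side's energy is taken off the product side's: a difference between the reactant and the product, each at its lowest located minimum. This step's reaction energy: -22.6 kcal/mol in electronic energy, -20.9 kcal/mol with zero-point energy; the correction is +1.7 kcal/mol. The correction is a change in zero-point energy, the energy that every vibration keeps even at absolute zero: as many molecules leave as entered, and what changes is how stiff the vibrations are. Class aside, over 14,077 computed steps in which one molecule becomes another, none larger than 26 non-hydrogen atoms, the corrections have their median at 0.0 kcal/mol; -0.9 kcal/mol to +1.8 kcal/mol holds four in five; for any such step of a class not counted here the electronic reaction energy stands as the estimate; margin 1.8 kcal/mol. Narrowed to this class (42 counted steps) the median correction is +1.8 kcal/mol and four in five fall between +1.4 kcal/mol and +2.2 kcal/mol; this step's own correction lies inside that range. The reaction energy with zero-point energy of a further step of this class is estimated by its electronic reaction energy plus 1.8 kcal/mol, the margin being 0.4 kcal/mol (how far that range reaches from its median); it is the correction's spread that the margin measures: how accurate the reaction energy is at this level is another matter. Here the rule by the count of molecules leaves -22.6 kcal/mol as it stands, and the calculation gives -20.9 kcal/mol: a gap of 1.7 kcal/mol, inside that rule's margin of 1.8 kcal/mol. Worked with the class's median, -22.6 kcal/mol plus 1.8 kcal/mol comes to -20.8 kcal/mol, 0.1 kcal/mol from the computed -20.9 kcal/mol, inside the class's margin of 0.4 kcal/mol; on this step the class's rule is the closer of the two.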